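The question is which bonds have to be made and broken in `Fc1cccc([C@@H:2]2[CH:7]=[CH:3][CH2:4]2)c1>>Fc1cccc(/[CH:2]=[CH:7]/[CH:3]=[CH2:4])c1`, and how high the barrier of this step is.

The step drawn here, read from left to right, is an electrocyclic ring opening of a cyclobutene.

The answer starts at C2-C4: this ring bond breaks, and it is the one bond of the drawing that is lost outright. No pair of atoms that is unbonded in the reactant becomes bonded in the product. What is made instead are double bonds between atoms that are already joined. C2-C7 rises to a double bond. C3-C4 rises to a double bond. C7-C3 drops to a single bond.

The reactant has a four-membered ring, and every atom of that ring is carbon. Going round it from C2, the atoms are C7, C3 and C4, and C4 is bonded back to C2. C7 and C3 are the alkene carbons of the ring, each bearing one hydrogen. C4 is a methylene carbon with two hydrogens. C2 is the saturated ring carbon that bears the substituent: it carries one hydrogen and a benzene ring, and it is a stereocentre as drawn, with C7 and C4 as its ring neighbours. The benzene ring carries a fluorine meta to the position that holds C2. This aryl group is the one substituent on the cyclobutene; C7, C3 and C4 bear hydrogens alone. In the ring, C2-C4 lies opposite C7-C3. No bond of the benzene ring or of its fluorine changes.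

The product is an open chain of four carbons with the aryl group at one end, a diene with no four-membered ring. C2 now bears the aryl group and one hydrogen, and its new double bond is drawn trans, with the aryl group across from C3. C4 is a methylene end.

In this class one molecule passes through the saddle point; level, geometries and harmonic frequencies: B3LYP-D3(BJ)/def2-SVP; an ideal gas, 298.15 K, 1 atm; barriers count from the reactant at its lowest located minimum. From electronic to Gibbs free energy a barrier adds three changes: zero-point energy, thermal enthalpy, and entropy times minus the temperature. In electronic energy 27.6 kcal/mol, in free energy 26.2 kcal/mol: this reaction's correction comes to -1.4 kcal/mol. 208 reactions of the class are counted: their median correction is -1.8 kcal/mol, and four of five run from -2.5 kcal/mol to -1.3 kcal/mol; here it lies inside that range. What to try on a further reaction of the class: take off 1.8 kcal/mol, allow a margin of 0.7 kcal/mol; at least four cases in five stayed inside that. 27.6 kcal/mol less 1.8 kcal/mol leaves 25.8 kcal/mol; computed: 26.2 kcal/mol; the gap, 0.4 kcal/mol, lies inside the margin.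

How often such an estimate holds was counted on some computed cases of the class; for further cases it may hold less often.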